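`Fc1ccccc1[C@@H:9]([CH3:1])[O:6][CH:3]=[O:2]`

The formate group sits on C9 through O6. C9 also carries a hydrogen, the methyl carbon C1, and a phenyl ring with a fluorine on the neighbouring ring carbon. C1 holds H1, among its hydrogens. O6 is joined to C3, the formyl carbon, and C3 is double-bonded to O2.

The reaction as drawn is `Fc1ccccc1[C@@H:9]([CH3:1])[O:6][CH:3]=[O:2]>>Fc1ccccc1[CH:9]=[CH2:1].[O:6]=[CH:3][OH:2]`.

As drawn, from left to right, this step is an ester pyrolysis (syn elimination of an acid from a carboxylic or carbonic ester).

H1-O2 forms, while H1-C1 and C9-O6 break. C1-C9 rises to a double bond, O6-C3 rises to a double bond, and C3-O2 drops to a single bond. C9 and C1 end up in the alkene, and O6, C3, O2 and H1 in the acid. At the transition state H1, O2, C3, O6, C9 and C1 form a ring of six atoms.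

From the structures one would expect a polar transition state. The forecaster expected the aryl ring to stabilise positive character at C9. C9-O6 should then break by heterolysis and run ahead of H1-O2. The forecaster reasoned that negative charge gathering on O6 would flow to O2 and make it more basic. The hydrogen transfer from C1 to O2 would then trail behind. The forecaster pictured C9-O6 stretched well beyond a bonding distance with H1 still nearer to C1 than to O2. The forecaster judged the transition state late because carbon-oxygen cleavage should be far along while hydrogen transfer would still be incomplete. The whole path should pass one saddle with no intermediate, in a single stage. The forecaster reasoned that the benzylic position should lower the barrier relative to a simple alkyl ester.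

Now to the path itself. The level is B3LYP-D3(BJ)/def2-SVP in the gas phase and the energies are given in electronic energy, unless something else is named; a barrier is counted from the minimum at the reactant end of the path. Bond orders are Wiberg bond orders in the IAO basis and charges are IAO charges.

The atoms to watch are H1, C1 and O2, and with them C9 and O6. At 5% of the stretch of the path in which the bonds change the electronic energy at B3LYP-D3(BJ)/def2-SVP in the gas phase is 16.9 kcal/mol above the minimum at the reactant end of the path, with H1-O2 at 1.95 Å (bond order 0.03), H1-C1 at 1.09 Å (0.91), C9-O6 at 1.66 Å (0.78).

Where on this stretch does the transition state lie? The transition state comes at 64% of the stretch of the path in which the bonds change. The blind forecast that the transition state would be late does not hold: judged by how far the bond changes have come at the transition state, 51% on average (under 40% early, over 60% late), the transition state is central; the per cent of the stretch says where it lies on the way, which is another measure.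

Do the bonds change together or one after the other? C9-O6 reaches half of its change at 51% of the stretch of the path in which the bonds change; H1-C1 reaches half of its change at 66% of that stretch; H1-O2 reaches half of its change at 68% of that stretch. C9-O6 is further along than H1-O2 at the transition state, and at the transition state, H1-C1 is less advanced than C9-O6. As to the sequence, the blind forecast that C9-O6 would change before H1-O2 along the path has the numbers leaning in its favour: they put C9-O6 ahead, though not by enough on every measure for a firm call.

How high is the saddle? The calculation gives a barrier of 47.1 kcal/mol in electronic energy above the minimum at the reactant end of the path at ωB97M-V/def2-TZVP//B3LYP-D3(BJ)/def2-SVP in the gas phase. Beside it stands a barrier of 41.1 kcal/mol in electronic energy above the minimum at the reactant end of the path at B3LYP-D3(BJ)/def2-SVP in the gas phase. The blind forecast of 42.0 kcal/mol for the barrier in electronic energy above the minimum at the reactant end of the path at B3LYP-D3(BJ)/def2-SVP in the gas phase came out 0.9 kcal/mol too high, which counts as a hit. For the profile as a whole, the blind forecast that the path would run in one stage holds: the path has a single stage.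

The bonds to read once more are H1-O2, H1-C1 and C9-O6. At 97% of the stretch of the path in which the bonds change the electronic energy at B3LYP-D3(BJ)/def2-SVP in the gas phase is 21.2 kcal/mol above the minimum at the reactant end of the path, with H1-O2 at 0.99 Å (bond order 0.75), H1-C1 at 1.79 Å (0.08), C9-O6 at 2.37 Å (0.03). At 97% of that stretch the path is not yet at its end: the energy there lies 11.3 kcal/mol above the minimum at the product end of the path. The step has a 9.9 kcal/mol reaction energy in electronic energy between the minima at the two ends of the path at B3LYP-D3(BJ)/def2-SVP in the gas phase.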